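Question: how high is the barrier on each of the two ways in which `[CH:2]#[N+:4][NH-:7]` can add across the carbon-carbon double bond of `CCC(=O)/[CH:6]=[CH:9]\C`, and in what do the two transition states differ?

In the first molecule the reacting ends are C2 and N7, joined through the central N4. C2 carries one hydrogen and is triply bonded to N4, which has the formal positive charge. N7 carries one hydrogen and the formal negative charge. In the second molecule the double bond links C6 and C9. C6 carries the propanoyl group, with its carbonyl directly on that carbon, and C9 carries a methyl group. Either end of the first molecule can reach either carbon of the double bond, so two paths open from the same starting structures.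

One path, the propanoyl-bearing carbon at nitrogen path, forms C2-C9 and N7-C6: `[CH:2]#[N+:4][NH-:7].CCC(=O)/[CH:6]=[CH:9]\C>>CCC(=O)[C@@H:6]1[NH:7][N:4]=[CH:2][C@@H:9]1C`. The other, the propanoyl-bearing carbon at carbon path, forms C2-C6 and N7-C9: `[CH:2]#[N+:4][NH-:7].CCC(=O)/[CH:6]=[CH:9]\C>>CCC(=O)[C@H:6]1[CH:2]=[N:4][NH:7][C@H:9]1C`. Two bonds form on each path, a ring of five atoms closes, and C6-C9 drops to a single bond. Both drawn products hold a double bond between C2 and N4, and N7 keeps its hydrogen.

The forecaster assumed that the enone was electron-poor, and it reasoned that the filled orbital of the dipole would meet the empty orbital of the double bond. The largest lobes were expected on C2 and on C9, and matching them should put C2 onto C9 and N7 onto C6. The forecaster argued that the carbonyl next to C6 would stabilise negative charge developing there. It thought that the other path would suffer from mismatched lobes and from charge on C9 next to a methyl group. The forecaster expected that the propanoyl-bearing carbon at nitrogen path would have the lower barrier.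

From here on, energies are given in electronic energy at ωB97M-V/def2-TZVP//B3LYP-D3(BJ)/def2-SVP in the gas phase and a barrier is counted from the separated molecules, unless something else is named. On the barriers of the two paths, the blind forecast that the propanoyl-bearing carbon at nitrogen path would have the lower barrier does not hold: the barrier in electronic energy above the separated molecules at ωB97M-V/def2-TZVP//B3LYP-D3(BJ)/def2-SVP in the gas phase on the propanoyl-bearing carbon at nitrogen path, 5.5 kcal/mol, and that on the propanoyl-bearing carbon at carbon path, 5.4 kcal/mol, are about the same.

How far have the new bonds come at these two transition states? In both, the reacting atoms form a ring of five atoms, and the oxygen of the carbonyl group on C6 stands on the same side of its bond to C6 as the double bond C6-C9, the form called s-cis. The optimised structures have 2.22 Å for C2-C9 and 2.56 Å for N7-C6 at the transition state of the propanoyl-bearing carbon at nitrogen path, and 2.39 Å for C2-C6 and 2.27 Å for N7-C9 at the transition state of the propanoyl-bearing carbon at carbon path. For the electronic description, the charges are IAO charges and the bond orders are of Wiberg's kind, in the IAO basis, at B3LYP-D3(BJ)/def2-SVP. The transition state is early in both paths.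

How wide is the gap between the two paths? The barrier in electronic energy above the separated molecules at ωB97M-V/def2-TZVP//B3LYP-D3(BJ)/def2-SVP in the gas phase of the propanoyl-bearing carbon at carbon path and that of the propanoyl-bearing carbon at nitrogen path lie 0.1 kcal/mol apart, which counts as about the same. The propanoyl-bearing carbon at carbon path and the propanoyl-bearing carbon at nitrogen path lie too close to name a winner.

What sets the two transition states apart? At the ends of the first molecule, the two paths are about the same in the charge on C2 and the charge on N7, all at the transition state. C6 and C9 come next, with -0.22 e on C6 at the transition state of the propanoyl-bearing carbon at nitrogen path and -0.08 e on C9. The same two atoms have -0.23 e on C6 at the transition state of the propanoyl-bearing carbon at carbon path and -0.06 e on C9.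

For the products, the calculation has the reaction energy in electronic energy between the separate, relaxed molecules of the two sides at ωB97M-V/def2-TZVP//B3LYP-D3(BJ)/def2-SVP in the gas phase on the propanoyl-bearing carbon at nitrogen path, -65.8 kcal/mol, is higher than that on the propanoyl-bearing carbon at carbon path, -67.1 kcal/mol. Beside the barriers already given stands a second pair: the barrier in electronic energy above the separated molecules at B3LYP-D3(BJ)/def2-SVP in the gas phase on the propanoyl-bearing carbon at nitrogen path, 2.0 kcal/mol, and that on the propanoyl-bearing carbon at carbon path, 2.3 kcal/mol, are about the same.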